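In `C[C@@H:8]1[CH2:9][C:7](c2cccnc2)=[N:4]1>>C/[CH:8]=[N:4]/[C:7](c1cccnc1)=[CH2:9]`, C9-C8 is the one bond that has to break, and no new bond forms between atoms that were apart. C9-C7 rises to a double bond, N4-C8 rises to a double bond, and C7-N4 drops to a single bond. The step drawn here, read from left to right, is a four-electron ring opening of a 1-azetine.

Which groups stand on the reacting atoms? The reactant `C[C@@H:8]1[CH2:9][C:7](c2cccnc2)=[N:4]1` holds a four-membered ring of one nitrogen and three carbons. C8 carries a methyl group and one hydrogen, C7 carries a pyridine ring, and C9 is a methylene carbon. Once the ring is open, C9 is a methylene end on C7, and N4 links C7 to C8 in an open chain.

How long is the breaking bond at the saddle point? The optimised structures have C9-C8 at 1.56 Å at the reactant end of the path and C9-C8 at 2.12 Å at the transition state.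

How far has that bond gone, and where do the other three stand at this point? For the answer, bond orders are Wiberg bond orders in the IAO basis and charges are IAO charges, at B3LYP-D3(BJ)/def2-SVP. The breaking bond shows a bond order of 0.57 for C9-C8 at the transition state, and C9-C8 has covered 45% of the way to its product bond order. The three other bonds stand at a bond order of 1.31 for C9-C7, a bond order of 1.33 for N4-C8 and a bond order of 1.50 for C7-N4.

Does either carbon of the breaking bond take up charge on the way to the saddle point? On the methylene carbon the calculation has a charge of -0.30 e on C9 at the reactant end of the path and a charge of -0.36 e on C9 at the transition state. On the carbon that bears the methyl group it has a charge of 0.03 e on C8 at the reactant end of the path and a charge of 0.07 e on C8 at the transition state.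

Where does this structure lie between the ring and the open chain? The saddle point is central. Does anything interrupt the way there and onward? The path has a single stage.

Now the energies, and here the level is ωB97M-V/def2-TZVP//B3LYP-D3(BJ)/def2-SVP in the gas phase and the energies are given in electronic energy, unless something else is named; a barrier is counted from the reactant at its lowest located minimum. How high is the climb to the saddle point? The ring opening costs a 34.9 kcal/mol barrier in electronic energy above the reactant at its lowest located minimum at ωB97M-V/def2-TZVP//B3LYP-D3(BJ)/def2-SVP in the gas phase. And where does the step end, once the open chain has relaxed? It ends with a -0.8 kcal/mol reaction energy in electronic energy between the separate, relaxed molecules of the two sides at ωB97M-V/def2-TZVP//B3LYP-D3(BJ)/def2-SVP in the gas phase.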